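The tert-butyl member: `[N-:5]=[N+:8]=[O:7].CC(C)(C)[CH:3]=[CH2:4]>>CC(C)(C)[C@H:3]1[N:5]=[N:8][O:7][CH2:4]1`. The acetamido member: `[N-:5]=[N+:8]=[O:7].CC(=O)N[CH:3]=[CH2:4]>>CC(=O)N[C@@H:3]1[N:5]=[N:8][O:7][CH2:4]1`. Read from left to right, both reactions drawn here are of one class: each is a 1,3-dipolar cycloaddition of nitrous oxide to an alkene.

One group differs between the two structures: the tert-butyl member has a tert-butyl group on C3, and the acetamido member has an acetamido group there, joined to C3 through its amide nitrogen. Either way, the group sits directly on an atom that gains a bond in the reaction. Everything else is shared. Nitrous oxide is the three-atom chain N5, N8, O7, drawn with a formal positive charge on the central N8 and a formal negative charge on N5. The alkene has its double bond between C3 and C4, and C4 is a bare methylene end. In both members, O7-C4 forms and N5-C3 forms. O7-N8 drops to a single bond, C4-C3 drops to a single bond, and no bond breaks as drawn. Each product is a five-membered ring running C3, N5, N8, O7, C4 and back to C3, with a double bond between N5 and N8 and the varied group still on C3.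

At 1.0 kcal/mol or less a gap counts as too close to call; all barriers here are electronic energies in the gas phase; both members' barriers are counted from the separated molecules; one set of geometries, from B3LYP-D3(BJ)/def2-SVP, serves both levels. The barriers at B3LYP-D3(BJ)/def2-SVP are 23.6 kcal/mol for the tert-butyl member and 28.3 kcal/mol for the acetamido member; between the two lies a gap of 4.7 kcal/mol, the tert-butyl member being the lower. At B3LYP-D3(BJ)/def2-TZVP the barrier is 26.9 kcal/mol for the tert-butyl member and 30.8 kcal/mol for the acetamido member: the two lie 3.9 kcal/mol apart, and the tert-butyl member has the lower barrier. With the change of level the tert-butyl member's barrier moves by +3.3 kcal/mol and the acetamido member's by +2.5 kcal/mol: the gap (the acetamido member's barrier less the tert-butyl member's) goes from +4.7 kcal/mol to +3.9 kcal/mol and so moves by 0.8 kcal/mol. For the 268 pairs counted in this class, which 236 reactions make up, by size, the median move is 3.3 kcal/mol for a barrier and 0.2 kcal/mol for a gap, and eight gaps of ten move by 0.5 kcal/mol or less; taken over the 143 pairs whose gap is called at B3LYP-D3(BJ)/def2-SVP: the same order at B3LYP-D3(BJ)/def2-TZVP in 130, the other order in none, too close to call in 13; this pair is one of those counted. Should a further pair of this class come up, the gap at B3LYP-D3(BJ)/def2-SVP carries over to B3LYP-D3(BJ)/def2-TZVP as it is, within 0.5 kcal/mol in eight cases of ten; the barriers themselves move at least twice as far: 3.3 kcal/mol in the median against 0.2 kcal/mol; the 0.5 kcal/mol comes from the spread of the gaps' moves and says nothing of the error of either level. This pair's gap moves by 0.8 kcal/mol, beyond the allowance of 0.5 kcal/mol; the order of the two holds, with the tert-butyl member the lower at B3LYP-D3(BJ)/def2-SVP as at B3LYP-D3(BJ)/def2-TZVP.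

How often such an estimate holds was counted on some computed cases of the class; for further cases it may hold less often.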